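A: Start from one ring and two drawn reactions. One path is `C[C@@H:2]1[CH:3]=[C:9](C(F)F)[CH2:4][C:8](=O)[O:5]1>>C/[CH:2]=[CH:3]/[C:9](C(F)F)=[CH2:4].O=[C:8]=[O:5]`, and the other is `C[C@H:2]1[CH:3]=[C:9](C(F)F)[CH2:4][C:8](=O)[O:5]1>>C/[CH:2]=[CH:3]\[C:9](C(F)F)=[CH2:4].O=[C:8]=[O:5]`. The two drawings of the reactant are mirror images, and either enantiomer can take either path.

B: Walk me through the ring before we compare anything.

A: It has six atoms: C2, C3, C9, C4, C8 and O5. A methyl group sits on C2 and a difluoromethyl group on C9. C8 carries a carbonyl oxygen and is bonded to C4 and O5, and O5 links C8 to C2.

B: And which bonds go?

A: Two bonds break on each path: C4-C8 and C2-O5. C8 keeps its two oxygens and leaves as carbon dioxide, where O5-C8 rises to a double bond.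

B: What stays behind?

A: A diene. The chain reads C4, C9, C3, C2, with the difluoromethyl group still on C9 and the methyl group still on C2. C4-C9 rises to a double bond, C2-C3 rises to a double bond, and C3-C9 drops to a single bond.

B: The two paths share all of that. Where do they part?

A: In the name of the product. The diene carries its C2-C3 double bond as the E-alkene on one path and as the Z-alkene on the other.

B: That leaves several open questions. Where on the path does each transition state lie? How high is each one above the reactant? Which of the two breaking bonds has come further at each?

A: A word on terms: bond orders are Wiberg bond orders in the IAO basis and charges are IAO charges, at B3LYP-D3(BJ)/def2-SVP. On position, the transition state is central in both paths.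

B: Now the heights, both from the same zero.

A: For the energies, unless the sentence names something else, read every energy as electronic energy at ωB97M-V/def2-TZVP on geometries from B3LYP-D3(BJ)/def2-SVP in the gas phase and every barrier as measured from the reactant at its lowest located minimum. Set side by side, from the Z-alkene path to the E-alkene path the barrier in electronic energy above the reactant at its lowest located minimum at ωB97M-V/def2-TZVP//B3LYP-D3(BJ)/def2-SVP in the gas phase goes down by 7.8 kcal/mol, from 51.1 kcal/mol to 43.3 kcal/mol. On those barriers, the E-alkene path is favoured over the Z-alkene path, of the paths computed.

B: Now let us look inside the two transition states, one at a time. On the E-alkene path, how do C4-C8 and C2-O5 stand?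

A: At the E-alkene transition state, C4-C8 is less advanced than C2-O5.

B: And the same pair of bonds on the Z-alkene path?

A: At the Z-alkene transition state, C2-O5 is further along than C4-C8.

B: Does either path stand apart in how far those two bonds have come, or in the charges on C4, C2, O5 and C8?

A: The two paths are about the same in the share of its change in bond order that C4-C8 has made, the share of its change in bond order that C2-O5 has made, the charge on C4, the charge on C2, the charge on O5 and the charge on C8, all at the transition state.

B: Turn to the far end of each path, then. How do the separated diene and carbon dioxide stand against the reactant?

A: The reaction energy in electronic energy between the separate, relaxed molecules of the two sides at ωB97M-V/def2-TZVP//B3LYP-D3(BJ)/def2-SVP in the gas phase on the E-alkene path, 3.7 kcal/mol, is lower than that on the Z-alkene path, 7.8 kcal/mol.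

B: One last look: what do the barriers come to on the level that supplied the geometries?

A: The barrier in electronic energy above the reactant at its lowest located minimum at B3LYP-D3(BJ)/def2-SVP in the gas phase on the E-alkene path, 37.2 kcal/mol, is lower than that on the Z-alkene path, 44.4 kcal/mol.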